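`Clc1ccc([C:3]#[N+:8][S-:9])cc1.NC(=O)[CH:5]=[CH2:6]`

Structures first, for later me. C3 carries the aryl ring with the chlorine on it, and C3 is triple-bonded to N8. N8 bears a formal plus charge. S9 hangs on N8 as the terminal atom and bears a formal minus charge. In the other molecule C5 carries the amide group and one hydrogen, C6 is a bare methylene end, and a double bond joins the two. The reaction as drawn: `Clc1ccc([C:3]#[N+:8][S-:9])cc1.NC(=O)[CH:5]=[CH2:6]>>NC(=O)[C@H:5]1[S:9][N:8]=[C:3](c2ccc(Cl)cc2)[CH2:6]1`.

As drawn, from left to right, this step is a 1,3-dipolar cycloaddition of a nitrile sulfide to an alkene.

Now read the two sides against each other. C3 picks up C6 and S9 picks up C5, so two bonds form, C3-C6 and S9-C5. C6-C5 drops to a single bond. C3-N8 is triple on the left as drawn and double on the right as drawn. The formal charges on N8 and S9 are gone on the right. The aryl ring stays on C3 and the amide group stays on C5, and no bond to the chlorine or inside the amide group changes. C6 keeps both its hydrogens and ends up as the ring methylene between C3 and C5. The product holds a five-membered ring made of three carbons, one nitrogen and one sulfur.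

Open points for the walk along the path. How high is the climb? Where does the transition state lie? Do the two new bonds change together or one after the other? What is the energy of the whole step?

Conventions for everything below: energies are given in electronic energy at B3LYP-D3(BJ)/def2-SVP in the gas phase, unless something else is named, and a barrier is counted from the complex of the two partners. Also, charges are IAO charges and bond orders are Wiberg bond orders in the IAO basis.

Now the path, starting from the reactant end. The things to look at are the two gaps, C3 to C6 and S9 to C5, with the energy beside them. 2% into the stretch of the path in which the bonds change, the electronic energy at B3LYP-D3(BJ)/def2-SVP in the gas phase stands at 11.1 kcal/mol above the complex of the two partners; C3-C6 is 2.69 Å long (bond order 0.05), S9-C5 is 3.09 Å long (0.05).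

Next stop is the top of the climb. The climb comes out as a barrier of 15.3 kcal/mol in electronic energy above the complex of the two partners at B3LYP-D3(BJ)/def2-SVP in the gas phase. Beside it stands a barrier of 17.4 kcal/mol in electronic energy above the complex of the two partners at ωB97M-V/def2-TZVP//B3LYP-D3(BJ)/def2-SVP in the gas phase.

On to the place of that top along the path. The transition state comes at 33% of the stretch of the path in which the bonds change. Judged by how far the bond changes have come, the transition state is early. The path runs in one stage.

Now the two new bonds, one label at a time. C3-C6 reaches half of its change at 45% of the stretch of the path in which the bonds change, and S9-C5 reaches half of its change at 54% of that stretch.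

Past the top of the climb, back to the same two gaps and the energy beside them. 74% into the stretch of the path in which the bonds change, the electronic energy at B3LYP-D3(BJ)/def2-SVP in the gas phase stands at 9.5 kcal/mol below the complex of the two partners; C3-C6 is 1.61 Å long (bond order 0.91), S9-C5 is 2.40 Å long (0.69). At 74% of that stretch the path is not yet at its end: the energy there lies 22.8 kcal/mol above the minimum at the product end of the path. The whole step has a -32.3 kcal/mol reaction energy in electronic energy between the minima at the two ends of the path at B3LYP-D3(BJ)/def2-SVP in the gas phase. B3LYP-D3(BJ)/def2-SVP puts this step's reaction energy too high: on the same geometries ωB97M-V/def2-TZVP gives -42.3 kcal/mol.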